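`C[N+:5]([B-:6](F)(F)[CH2:1][C:9](c1cccc(C#N)c1)=[CH2:8])=[CH2:3]>>C[N:5]([B:6](F)F)[CH2:3][CH2:8][C:9](c1cccc(C#N)c1)=[CH2:1]`

`C[N+:5]([B-:6](F)(F)[CH2:1][C:9](c1ccoc1)=[CH2:8])=[CH2:3]>>C[N:5]([B:6](F)F)[CH2:3][CH2:8][C:9](c1ccoc1)=[CH2:1]`

As drawn, from left to right, either reaction is a transfer of the allyl group from boron to the imine carbon within the adduct of an allylborane with an imine, over a ring of six, giving an aminoborane.

Everything that reacts is common to the two molecules. In the 3-cyanophenyl member and the 3-furyl member alike, N5 carries a methyl group and a double bond to the methylene carbon C3, and it is bonded to B6, with a formal positive charge on N5 and a formal negative charge on B6. B6 also carries two fluorines and the methylene carbon C1, and C1 is bonded to C9, whose double bond runs to the terminal methylene carbon C8. At the transition state the reacting atoms C3, N5, B6, C1, C9 and C8 form a ring of six. In both members C8-C3 forms and C1-B6 breaks. In the same step C9-C1 rises to a double bond, C8-C9 drops to a single bond, and N5-C3 drops to a single bond.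

The one group that is changed is the substituent on C9. C9 takes part in neither the bond that forms nor the bond that breaks, and it stands next to C8 and to C1, two carbons that do. In the 3-cyanophenyl member this substituent is a benzene ring with a cyano group meta to C9. In the 3-furyl member it is a five-membered ring with one oxygen, joined to C9 through a carbon that is not bonded to that oxygen. Each product is uncharged as drawn: N5 carries the methyl group, B6 with its two fluorines, and C3, and the chain from C3 through C8 reaches C9, which keeps its substituent and is double-bonded to the terminal carbon C1.

The numbers compared are barriers at B3LYP-D3(BJ)/def2-SVP in the gas phase; for either member a barrier is the height above the reactant at its lowest located minimum; which barrier is the lower is said only for gaps over 1.0 kcal/mol; both kinds of energy are computed on one set of geometries, optimised at B3LYP-D3(BJ)/def2-SVP, with the harmonic frequencies from there; the zero-point-corrected energy is the electronic energy plus the zero-point energy of the harmonic vibrations. The members are compared by their boat transition states, and the chair ones are left out.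

For the 3-cyanophenyl member the barrier in electronic energy is 13.6 kcal/mol, for the 3-furyl member it is 11.7 kcal/mol, a gap of 1.9 kcal/mol with the 3-furyl member as the lower.

In the zero-point-corrected energy the barrier is 13.6 kcal/mol for the 3-cyanophenyl member and 11.6 kcal/mol for the 3-furyl member; the gap is 2.0 kcal/mol, and the lower barrier is the 3-furyl member's.

The 3-cyanophenyl member's barrier moves by 0.0 kcal/mol from electronic energy to the zero-point-corrected energy, the 3-furyl member's by -0.1 kcal/mol; the 3-furyl member's barrier less the 3-cyanophenyl member's makes a gap of -1.9 kcal/mol before the change and of -2.0 kcal/mol after, a move of 0.1 kcal/mol.

With 101 pairs of 97 reactions of this class counted, by size, the median move is 0.3 kcal/mol for a barrier and 0.1 kcal/mol for a gap, and eight gaps of ten move by 0.2 kcal/mol or less; 71 of the pairs have a gap that is called in electronic energy: in the zero-point-corrected energy the order is kept in 69 of these, turned round in none and too close to call in 2; this pair is one of those counted.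

As for a further pair of this class, carry the gap over from electronic energy to the zero-point-corrected energy unchanged and allow 0.2 kcal/mol, which covers eight cases of ten; a single barrier is another matter: its median move, 0.3 kcal/mol, is at least twice the gap's, 0.1 kcal/mol; what is counted is what the change of the kind of energy does to a pair's gap, not the error of the harmonic treatment.

With 0.1 kcal/mol, the move of this pair's gap lies within the allowance of 0.2 kcal/mol; the 3-furyl member has the lower barrier in electronic energy and in the zero-point-corrected energy alike: the order holds.

How often such an estimate holds was counted on some computed cases of the class; for further cases it may hold less often.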